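Notes to self on the shift in `CC[C@@H](O)[CH2:9][C:5]#[N:8]>>CC[C@@H](O)[CH2:9][N+:8]#[C-:5]`. The forecaster thought at once of a shift of the alkyl group across the cyano group, from carbon to nitrogen. It pictured C9 bridging C5 and N8 at the top of the path. The drawn structures say this much: the reactant `CC[C@@H](O)[CH2:9][C:5]#[N:8]` has the methylene C9 bonded to the cyano carbon C5, and the product `[C-:5]#[N+:8][CH2:9][C@H](O)CC` has C9 bonded to N8 instead. C9-N8 forms and C9-C5 breaks. The three reacting atoms make a ring of three at the saddle point. The carbinol carbon with its hydroxyl group is the direct neighbour of C9 and keeps its bonds on both sides of the arrow.

On the barrier, the forecaster reasoned that the cyanide unit would travel as a nearly intact anionic fragment while C9 would take on cationic character. It reasoned that a primary methylene should be a poor place for such charge, so the barrier should be like that of a simple alkyl nitrile. The forecaster thought that the hydroxyl group, sitting one bond away from C9, could help only weakly and by induction, so it expected a small reduction from that side; that premise is mistaken, since by induction a hydroxyl group withdraws electrons and would destabilise positive charge on C9.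

On the geometry, the forecaster pictured C9 roughly equidistant above the cyanide unit. It expected the breaking bond to be stretched but short of rupture, and it expected the forming bond to be long. The forecaster argued that a carbon-carbon bond is by nature somewhat longer than a carbon-nitrogen bond, so a symmetric bridge should leave the breaking bond the longer of the two. For the position along the path, the forecaster concluded that the bridged structure would be central.

Now what the calculation gives, geometry to begin with. As for the shape of the path, the path has a single stage. The starting minimum has C9-C5 at 1.46 Å at the reactant end of the path, and the other minimum has C9-N8 at 1.42 Å at the product end of the path. Between them the saddle point shows 1.83 Å for C9-N8 and 1.79 Å for C9-C5 at the transition state, with a single imaginary frequency of 446i cm-1. In that mode, of the stretching of the two forming and breaking bonds in the imaginary mode, C9-N8 makes up 55%.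

A convention for what comes next: the bond orders are of Wiberg's kind, in the IAO basis and the charges are IAO charges, at B3LYP-D3(BJ)/def2-SVP. The calculation gives a bond order of 0.47 for C9-N8 at the transition state and a bond order of 0.54 for C9-C5. Taking both bonds, on average the two forming and breaking bonds stand at 48% of their change in bond order. The calculation also gives a synchronicity of 0.94 at the transition state.

The charges speak to the picture of a cationic C9. The calculation puts -0.28 e on C9 at the reactant end of the path and -0.13 e on C9 at the transition state. For the cyano carbon it gives 0.13 e on C5 at the reactant end of the path and -0.08 e on C5 at the transition state. For the nitrogen it gives -0.24 e on N8 at the reactant end of the path and -0.21 e on N8 at the transition state.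

Energies now, and the convention for them: the level is ωB97M-V/def2-TZVP//B3LYP-D3(BJ)/def2-SVP in the gas phase and the energies are given in electronic energy, unless something else is named; a barrier is counted from the minimum at the reactant end of the path. Across the levels used, the same saddle point gives a barrier in electronic energy above the minimum at the reactant end of the path in the gas phase of 64.7 kcal/mol at B3LYP-D3(BJ)/def2-SVP, 60.0 kcal/mol at M06-2X/def2-TZVP and 59.3 kcal/mol at ωB97M-V/def2-TZVP. From nitrile to isonitrile the calculation gives a reaction energy of 20.9 kcal/mol in electronic energy between the minima at the two ends of the path at ωB97M-V/def2-TZVP//B3LYP-D3(BJ)/def2-SVP in the gas phase.

Verdicts, item by item. On where the saddle point sits: the blind forecast that the transition state would be central holds: the saddle point is central. On the forming bond: the blind forecast of 1.90 Å for C9-N8 at the transition state came out 0.07 Å too long, which counts as a hit. On the breaking bond: the forecast of 2.05 Å for C9-C5 came out 0.26 Å too long. On the height of the climb: the blind forecast of 38.0 kcal/mol for the barrier in electronic energy above the minimum at the reactant end of the path at ωB97M-V/def2-TZVP//B3LYP-D3(BJ)/def2-SVP in the gas phase came out 21.3 kcal/mol too low.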